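`COC[S@@:2](=O)[O:9][C:6](C)(C)[C:5]#[CH:4]>>COC[S:2](=O)([CH:4]=[C:5]=[C:6](C)C)=[O:9]`

`C[C:6](C)([C:5]#[CH:4])[O:9][S@:2](=O)C1CC1>>C[C:6](C)=[C:5]=[CH:4][S:2](=O)(C1CC1)=[O:9]`

The two reactions drawn here belong to one class: read from left to right, each is a [2,3] rearrangement of a propargyl sulfinate to an allenyl sulfone.

The single change between the two structures is the group on S2: the methoxymethyl member carries a methylene carbon bonded to S2, and that carbon bears a methoxy group; the cyclopropyl member carries a three-membered carbon ring bonded to S2 through one of its carbons. The rest of the two starting molecules is identical. In each, S2 holds a doubly bonded oxygen and is linked through O9 to C6. C6 bears two methyl groups and the alkyne, whose inner carbon is C5 and whose end carbon, C4, bears a hydrogen.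

In both reactions, C4-S2 forms and C6-O9 breaks. C5-C6 rises to a double bond, O9-S2 rises to a double bond, and C4-C5 drops to a double bond. The reacting atoms S2, O9, C6, C5 and C4 form a ring of five atoms at the transition state. The varied group stands directly on S2, an atom that gains a bond, and none of the group's own bonds changes in the drawing. Each product is an allenyl sulfone: S2 holds two doubly bonded oxygens, the varied group and C4, and the chain C4, C5, C6 is the allene, with the two methyl groups on C6.

The zero of both barriers is the reactant at its lowest located minimum; the level and the medium stay the same throughout: B3LYP-D3(BJ)/def2-SVP, in the gas phase; one set of geometries, from B3LYP-D3(BJ)/def2-SVP, serves both kinds of energy, and the harmonic frequencies come from there too; no lower barrier is named where the two lie within 1.0 kcal/mol; a free energy here means 298.15 K and an ideal gas at 1 atm for every molecule.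

In electronic energy one finds a barrier of 29.3 kcal/mol for the methoxymethyl member and of 31.4 kcal/mol for the cyclopropyl member, a gap of 2.1 kcal/mol with the methoxymethyl member as the lower.

In free energy the calculation gives 28.8 kcal/mol for the methoxymethyl member and 30.8 kcal/mol for the cyclopropyl member: the two lie 2.0 kcal/mol apart, and the methoxymethyl member has the lower barrier.

Between electronic energy and free energy the two barriers move by -0.5 kcal/mol (the methoxymethyl member) and -0.6 kcal/mol (the cyclopropyl member); the gap, the cyclopropyl member's barrier less the methoxymethyl member's, goes from +2.1 kcal/mol to +2.0 kcal/mol: a move of 0.1 kcal/mol.

Across 39 counted pairs of 33 reactions in this class, the sizes of the moves have these medians: 1.1 kcal/mol for a barrier, 0.5 kcal/mol for a gap; for eight of ten gaps the move is 1.6 kcal/mol or less; among the 13 pairs with a called gap in electronic energy the order is the same in free energy for 10, the other way round for none and too close to call for 3; the count takes in this pair too.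

As for a further pair of this class, take the gap in electronic energy as the estimate of the gap in free energy, usually to within 1.6 kcal/mol; the barriers themselves move at least twice as far: 1.1 kcal/mol in the median against 0.5 kcal/mol; these numbers are on the change of the kind of energy alone, not on how true the harmonic treatment is.

With 0.1 kcal/mol, the move of this pair's gap lies within the allowance of 1.6 kcal/mol; and the order stands: the lower barrier is the methoxymethyl member's in electronic energy and in free energy.

How often such an estimate holds was counted on some computed cases of the class; for further cases it may hold less often.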